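How far along its path does the saddle point of the step below lie, and where does that place the step among others of its class?

The path starts at the reactant end, where every bond is still as drawn on the left of `O=[c:6]1[o:7][n:4][c:5](-[c:9]2cccc(-c3ccc(Br)cc3)c2)[o:8]1>>O=[C:6]=[O:7].Brc1ccc(-c2ccc[c:9]([N:4]=[C:5]=[O:8])c2)cc1`. As drawn, from left to right, this step is a loss of carbon dioxide from a dioxazolone to an isocyanate (the Lossen type).

The reactant is a five-membered ring of one nitrogen, two oxygens and two carbons, with a further oxygen doubly bonded to one of the ring carbons. That ring carbon is C6, and it is bonded to both ring oxygens, O7 and O8. O7 is bonded to N4, and N4 to C5, the other ring carbon, which is bonded to O8 as well. C5 bears a benzene ring through C9. N4, O7 and O8 bear nothing outside the five-membered ring. The two ring carbons next to C9 each carry hydrogen. One position further round, meta to C9, the benzene ring carries a para-bromophenyl group, with the bromine on the outer ring, opposite the link between the two benzene rings.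

On the right stand two molecules. `O=[C:6]=[O:7]` is carbon dioxide, made up of C6, O7 and the oxygen that lay outside the ring. `[O:8]=[C:5]=[N:4][c:9]1cccc(-c2ccc(Br)cc2)c1` is the isocyanate, with the chain N4, C5, O8 and with C9 now bonded to N4.

To get from left to right, one bond forms and three break. C9-N4 forms, so the aryl group ends on nitrogen. C9-C5 breaks, which takes that same group off carbon. N4-O7 breaks and C6-O8 breaks, and these two cuts open the ring and free the carbon dioxide unit. C5-O8 rises to a double bond, and O7-C6 rises to a double bond. Atom by atom, C5 gives up C9 and gains its double bond to O8, N4 gives up O7 and takes C9 in its place, and C6 gives up O8 and gains a double bond to O7. The bromophenyl group changes no bond. All of these changes belong to the same step.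

Energies are electronic, at B3LYP-D3(BJ)/def2-SVP in the gas phase, counted from the minimum at the reactant end of the path; how far a bond has come means the share made of its change in Wiberg bond order between the path's two ends. The step has a barrier of 42.2 kcal/mol and a reaction energy of -44.1 kcal/mol. At the saddle point C9-N4 measures 2.15 Å (bond order 0.17), C9-C5 measures 1.53 Å (bond order 0.85), N4-O7 measures 1.94 Å (bond order 0.35) and C6-O8 measures 2.12 Å (bond order 0.20). At the saddle point the four forming and breaking bonds have come 45% of their way on the mean; its class, 65 steps computed alike, has a median of 45%, with eight of ten from 44% to 46%: this step lies at that median. Cut in two at their median reaction energy, -46.0 kcal/mol, these steps stand so: the more downhill half has its saddle points at a median of 45%, the other half at 46%: within a point of each other: in this class the two halves do not part; this step is of the less downhill half. Its class beside two others computed alike, in the order of their median reaction energies; each gives that median and the median of how far the bonds have come at the saddle points: this step's class, 65 steps: -46.0 kcal/mol, 45%; a [3,3]-sigmatropic rearrangement of an allylic cyanate or thiocyanate to an isocyanate or isothiocyanate, 162 steps: -29.8 kcal/mol, 38%; a loss of dihydrogen from a cyclohexa-1,4-diene to an arene, 45 steps: -3.4 kcal/mol, 47%. A next step of this step's class has one point to allow for around the class's median: eight of ten or more of its steps keep within that.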